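`C1COC([C:3]#[N+:4][S-:2])O1.C[C:1](C)=[N:8]C(F)(F)F`

Question: what does replacing the trifluoromethyl group on N8 by a cyanomethyl group do to the reaction drawn as `C1COC([C:3]#[N+:4][S-:2])O1.C[C:1](C)=[N:8]C(F)(F)F>>C[C:1]1(C)[S:2][N:4]=[C:3](C2OCCO2)[N:8]1C(F)(F)F` and its partner `C1COC([C:3]#[N+:4][S-:2])O1.C[C:1](C)=[N:8]CC#N>>C[C:1]1(C)[S:2][N:4]=[C:3](C2OCCO2)[N:8]1CC#N`?

Answer: in both reactions, C1 carries two methyl groups and is double-bonded to N8, while C3 carries the dioxolane ring and is triple-bonded to N4, with S2 at the end of that chain. The varied group stands directly on N8, an atom that gains a bond, and every other atom is the same in the two reactions. C3-N8 and S2-C1 form, N8-C1 drops to a single bond, C3-N4 drops to a double bond, and a ring closes through C1, S2, N4, C3 and N8. Two things are open. How high is the barrier in each member, and what do the two transition states look like, bond by bond?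

Energies need a convention: unless the sentence names something else, read every energy as electronic energy at ωB97M-V/def2-TZVP on geometries from B3LYP-D3(BJ)/def2-SVP in the gas phase and every barrier as measured from the separated molecules. For this pair, going from the trifluoromethyl member to the cyanomethyl member lowers the barrier in electronic energy above the separated molecules at ωB97M-V/def2-TZVP//B3LYP-D3(BJ)/def2-SVP in the gas phase by 2.3 kcal/mol, from 3.3 kcal/mol to 1.0 kcal/mol.

Now the two transition states, where charges are IAO charges and bond orders are Wiberg bond orders in the IAO basis, at B3LYP-D3(BJ)/def2-SVP. The varied group sits on N8. The bond to ask about is therefore C3-N8, the new bond at that atom. How far has it come, and what charge sits on its carbon? The two members are about the same in the share of its change in bond order that C3-N8 has made, the charge on C3 and the charge on C1, all at the transition state.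

The other new bond is S2-C1. In the calculation, S2-C1 has covered 25% of the way to its product bond order at the transition state of the trifluoromethyl member, and S2-C1 has covered 20% of the way to its product bond order at the transition state of the cyanomethyl member.

What charge sits on the two atoms that each take on a new bond, N8 and S2? At the nitrogen bearing the varied group, the charge on N8 at the transition state of the cyanomethyl member, -0.26 e, is more positive than that at the transition state of the trifluoromethyl member, -0.32 e. At the sulfur, the charge on S2 at the transition state of the cyanomethyl member, -0.11 e, is more negative than that at the transition state of the trifluoromethyl member, -0.08 e.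

Where on the path do these saddle points stand? The transition state is early in both members.

Where does the step end? The reaction energy in electronic energy between the separate, relaxed molecules of the two sides at ωB97M-V/def2-TZVP//B3LYP-D3(BJ)/def2-SVP in the gas phase for the cyanomethyl member, -49.0 kcal/mol, is lower than that for the trifluoromethyl member, -44.0 kcal/mol.

One comparison of the barriers remains: the barrier in electronic energy above the separated molecules at B3LYP-D3(BJ)/def2-SVP in the gas phase for the trifluoromethyl member, -2.8 kcal/mol, is higher than that for the cyanomethyl member, -5.5 kcal/mol.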